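Here is the step for today: `C/[C:9](O[CH:6](C)[CH3:8])=[CH:5]\N>>C/[C:9](=[O+]/[CH-:6]C)[C@@H:5](N)[CH3:8]`. The forecaster pictured an intramolecular alkyl transfer. What can you read off the drawing yourself? In the reactant, C8 is a methyl carbon on C6, C6 is bound to the oxygen, and the oxygen is bound to C9. C9 is double bonded to C5, and C5 carries the amino group. Across the arrow, C8-C5 forms and C6-C8 breaks. The oxygen now has a formal plus charge and C6 a formal minus charge.

Where should the attack come from? The forecaster wrongly reasoned that the amino group would push density through the double bond onto C5, when in fact that group pushes it onto the far carbon, C9. From that premise it judged that C5 would be a sensible site to attack a carbon. And the other end? The forecaster reasoned that C6 would depart as a poor carbanion leaving group, held only by the adjacent oxygen. The product was thought to be an oxonium ylide with no real stabilization, and it should lie well above the reactant. What about the approach to C8? The forecaster argued that the short chain through the oxygen and C9 would deny C5 a backside approach, and that the transfer would have to be front-side. A poor leaving group, an endothermic outcome and a front-side approach should all push the barrier up. At the saddle, the new bond to C5 should be well developed and the old bond to C6 well stretched. The forecaster reasoned that the endothermic outcome would push the saddle toward the product, and it expected a late transition state.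

Now to the calculation. How high is the climb? The level is ωB97M-V/def2-TZVP//B3LYP-D3(BJ)/def2-SVP in the gas phase and the energies are given in electronic energy, unless something else is named; a barrier is counted from the minimum at the reactant end of the path. For the whole step the calculation gives a 55.8 kcal/mol reaction energy in electronic energy between the minima at the two ends of the path at ωB97M-V/def2-TZVP//B3LYP-D3(BJ)/def2-SVP in the gas phase. The climb itself comes out as an 85.7 kcal/mol barrier in electronic energy above the minimum at the reactant end of the path at ωB97M-V/def2-TZVP//B3LYP-D3(BJ)/def2-SVP in the gas phase. The blind forecast of 52.0 kcal/mol for the barrier in electronic energy above the minimum at the reactant end of the path at ωB97M-V/def2-TZVP//B3LYP-D3(BJ)/def2-SVP in the gas phase came out 33.7 kcal/mol too low.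

What kind of path is this? The path runs in one stage, and its saddle point has a single imaginary frequency of 552i cm-1.

What happens to the atoms on the way up? By bond order is meant the Wiberg bond order in the IAO basis, by charge the IAO charge, at B3LYP-D3(BJ)/def2-SVP. Begin at the departing end, with C6 with a charge of 0.11 e at the reactant end of the path and C6 with a charge of -0.03 e at the transition state. The migrating methyl carbon comes next, with C8 with a charge of -0.40 e at the reactant end of the path and C8 with a charge of -0.47 e at the transition state. The receiving end has C5 with a charge of -0.13 e at the reactant end of the path and C5 with a charge of -0.03 e at the transition state.

Now the distances. The bond that forms ends at a C8-C5 distance of 1.55 Å at the product end of the path and passes through a C8-C5 distance of 2.08 Å at the transition state. The forecast of 2.02 Å for C8-C5 came out 0.06 Å too short, which counts as a hit. The bond that breaks starts from a C6-C8 distance of 1.53 Å at the reactant end of the path and reaches a C6-C8 distance of 2.37 Å at the transition state. The forecast of 2.20 Å for C6-C8 came out 0.17 Å too short.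

How far have the bonds come? The optimised structure has a C8-C5 bond order of 0.50 and a C6-C8 bond order of 0.38. Beside them stands a C9-C5 bond order of 1.32. C8-C5 stands at 51% of its change in bond order, and C6-C8 stands at 64% of its change in bond order. The two forming and breaking bonds have made 58% of their change in bond order on average, with a synchronicity of 0.89 at the transition state. The blind forecast that the transition state would be late does not hold: this is a central transition state.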